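I start at the reactant end of the path, where every bond still stands as drawn. I write the step out: `COC(=O)C[NH2+:5][BH3-:9].COC[N:6]=[CH2:1]>>COC(=O)C[NH:5][BH2:9].COC[NH:6][CH3:1]`

As drawn, from left to right, this step is a transfer of two hydrogens from an amine borane to an imine.

Now I read the left side. I take the amine borane. N5 is bonded to B9, to H5, to one more hydrogen and to a methylene carbon that carries the ester group. That makes four bonds on N5, and it bears the formal plus charge. B9 is bonded to N5 and to three hydrogens, one of them H9, and it bears the formal minus charge. Next I take the imine. N6 is double-bonded to C1, a methylene end, and N6 also carries the methoxymethyl group. Neither partner has a ring.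

Now the right side. N6 has gained H5. C1 has gained H9. I commit to that bookkeeping: H5-N5 breaks, B9-H9 breaks, H5-N6 forms, H9-C1 forms. Two bonds break and two form. C1-N6 drops to a single bond. So H5 passes from one nitrogen to another, and H9 passes from boron to carbon.

The drawing leaves the height of the climb open, and the place of its top. For those I need numbers. Here the level is B3LYP-D3(BJ)/def2-SVP in the gas phase, energies are told in electronic energy and a barrier is measured from the complex of the two partners, save where something else is named. The bond orders are of Wiberg's kind, in the IAO basis.

I fix on H5 and H9, and on the four bonds that hold them. 26% into the stretch of the path in which the bonds change, the electronic energy at B3LYP-D3(BJ)/def2-SVP in the gas phase stands at 16.4 kcal/mol above the complex of the two partners; H5-N6 is 1.61 Å long (bond order 0.18), H9-C1 is 1.77 Å long (0.14), H5-N5 is 1.07 Å long (0.71), B9-H9 is 1.25 Å long (0.81).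

Where does the transition state lie? The transition state is reached at 46% of the stretch of the path in which the bonds change.

How high does it stand? The calculation puts the climb at a 20.0 kcal/mol barrier above the complex of the two partners, in electronic energy at B3LYP-D3(BJ)/def2-SVP in the gas phase. Beside it stands a 25.1 kcal/mol barrier above the complex of the two partners, in electronic energy at ωB97M-V/def2-TZVP//B3LYP-D3(BJ)/def2-SVP in the gas phase.

How far have the four forming and breaking bonds come there? At the transition state the four forming and breaking bonds stand, on average, at 37% of their change in bond order; under 40% counts as early and over 60% as late, so it is early; the per cent of the stretch measures something else, the place on the way.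

The path has a single stage.

Next I read H5-N6 and H9-C1, the two new bonds. 76% into the stretch of the path in which the bonds change, the electronic energy at B3LYP-D3(BJ)/def2-SVP in the gas phase stands at 4.7 kcal/mol below the complex of the two partners; H5-N6 is 1.03 Å long (bond order 0.81), H9-C1 is 1.13 Å long (0.81), H5-N5 is 1.74 Å long (0.09), B9-H9 is 1.70 Å long (0.14). The path goes on beyond the point at 76% of that stretch: the energy there is still 20.7 kcal/mol above the minimum at the product end of the path. The calculation gives a -25.4 kcal/mol reaction energy between the minima at the two ends of the path, in electronic energy at B3LYP-D3(BJ)/def2-SVP in the gas phase.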